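`c1ccc([C@H:7]([F:5])[CH2:9][SiH3:1])nc1`

We have to make one bond, Si1-F5, and break two, Si1-C9 and C7-F5. Let us put the whole thing on the board as drawn: `c1ccc([C@H:7]([F:5])[CH2:9][SiH3:1])nc1>>[F:5][SiH3:1].c1ccc([CH:7]=[CH2:9])nc1`. As drawn, from left to right, this step is a four-centre beta-elimination of a 2-substituted ethylsilane.

Take the reactant atom by atom. C7 carries one hydrogen, F5 and the pyridine ring, which it joins at the ring carbon next to the nitrogen. C9 is the methylene group between C7 and Si1, and Si1 carries three hydrogens. So F5 and Si1 stand on neighbouring carbons. Si1 carries no fluorine on the left of the arrow, and C7 carries none on the right. F5 has to leave C7 and bind to Si1, and Si1 has to leave C9. C7 and C9 stay bonded to each other, and in the drawn product C9-C7 rises to a double bond. The six-membered ring appears unchanged on both sides of the arrow. One product holds Si1 and F5 with the three hydrogens on silicon; the other keeps the ring with C7 and C9 on it. The atoms at the centre of the change are Si1, C9, C7 and F5.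

Two matters stand open before us: the place of the transition state along the way, and its height. We fix our terms for the walk. What follows is electronic energy at B3LYP-D3(BJ)/def2-SVP in the gas phase wherever nothing else is named, with each barrier counted from the minimum at the reactant end of the path. Also, the bond orders are of Wiberg's kind, in the IAO basis. The path has a single stage.

We start from the reactant end and keep F5 in view between C7 and Si1. Where does the transition state lie? The transition state comes at 51% of the stretch of the path in which the bonds change. How far have the bond changes come there? Judged by how far the bond changes have come at the transition state, 51% on average (under 40% early, over 60% late), the transition state is central; the per cent of the stretch says where it lies on the way, which is another measure. What do Si1-F5, Si1-C9 and C7-F5 look like at that point? At 51% of the stretch of the path in which the bonds change the electronic energy at B3LYP-D3(BJ)/def2-SVP in the gas phase is 33.6 kcal/mol above the minimum at the reactant end of the path, with Si1-F5 at 1.89 Å (bond order 0.34), Si1-C9 at 2.07 Å (0.56), C7-F5 at 1.93 Å (0.29).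

How high is the barrier, then? The calculation gives a barrier in electronic energy above the minimum at the reactant end of the path at B3LYP-D3(BJ)/def2-SVP in the gas phase that comes to 33.6 kcal/mol. Beside it stands a barrier in electronic energy above the minimum at the reactant end of the path at ωB97M-V/def2-TZVP//B3LYP-D3(BJ)/def2-SVP in the gas phase that comes to 31.7 kcal/mol.

We walk on along the path and keep our eyes on F5, Si1 and C9. At 98% of the stretch of the path in which the bonds change the electronic energy at B3LYP-D3(BJ)/def2-SVP in the gas phase is 7.8 kcal/mol above the minimum at the reactant end of the path, with Si1-F5 at 1.65 Å (bond order 0.67), Si1-C9 at 2.68 Å (0.09), C7-F5 at 2.38 Å (0.02). At 98% of that stretch the path is not yet at its end: the energy there lies 22.3 kcal/mol above the minimum at the product end of the path. The step as a whole carries a reaction energy in electronic energy between the minima at the two ends of the path at B3LYP-D3(BJ)/def2-SVP in the gas phase that comes to -14.5 kcal/mol.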